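A: The groups around the reacting atoms come first, in `[nH:8]1[c:7](=[O:3])n(S(=O)(c2cc(c(cc2)NC(=O)NC(C)C)C)=O)cc1-c1ccco1.[OH2:6]>>n1(cc([n:8][c:7]1[OH:3])-c1occc1)S(c1cc(c(cc1)NC(=O)NC(C)C)C)(=O)=O.[OH2:6]`. N8 carries H8 and sits in the ring beside C7. C7 bears O3 as a carbonyl oxygen and is also bonded to the ring nitrogen that holds the sulfonyl group. The furan ring stands on the ring carbon next to N8. The water brings O6 and H6.

B: What is the step, as drawn?

A: As drawn, the step is a proton shift from a nitrogen to the oxygen of the carbonyl group beside it, with water carrying the proton.

B: Which bonds have to change?

A: O3-H6 and H8-O6 form, and N8-H8 and H6-O6 break.

B: What would one anticipate from the structures alone?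

A: The forecaster saw the drawings, the bonds that change, the method and what was asked, but no number. The forecaster reasoned that a water bridge should cost less than a direct shift. It reasoned that two strong bonds should still have to break in a fairly tight ring. The forecaster judged the step to be uphill. It concluded that the saddle point should be somewhat late. The forecaster reasoned that the sulfonyl group should make the N8 proton more acidic and O3 less basic. Each breaking bond should be stretched well beyond its normal length. H6-O6 was expected to stretch as H6 moves onto the weakly basic O3. N8-H8 was expected to stretch because the acidified proton should be well over towards O6.

B: Then the saddle point. What do the bonds look like there?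

A: GFN2-xTB supplied the Wiberg bond orders. The reactants show N8-H8 of length 1.01 Å in the path's first minimum and H6-O6 at 0.98 Å in the path's first minimum. The two breaking bonds stand at N8-H8 at 1.33 Å at the transition state and H6-O6 at 1.18 Å at the saddle point. The forecast of 1.30 Å for N8-H8 is 0.03 Å shorter than the calculated value. On the side of the water, the forecast of 1.28 Å for H6-O6 is 0.10 Å longer than the calculated value.

B: And the two forming bonds?

A: O3-H6 at the saddle, 1.27 Å, is longer than H8-O6, 1.18 Å. The products have O3-H6 measuring 0.99 Å at the product end and H8-O6 at 0.98 Å in the path's last minimum.

B: What do the bond orders say at that saddle point?

A: The breaking bonds show a bond order of 0.36 for N8-H8 in the transition structure and a bond order of 0.49 for H6-O6. The forming bonds come to a bond order of 0.35 for O3-H6 and a bond order of 0.51 for H8-O6. Around C7 the optimised structure shows a bond order of 1.36 for N8-C7 and a bond order of 1.33 for C7-O3.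

B: How high does the barrier lie?

A: The geometries and energies were computed with a neural network potential named OrbMol v2. The potential was fitted to ωB97M-V/def2-TZVPD. The electronic energies were corrected by a small network taught on like steps at the potential's target DFT level. The measure is gas-phase electronic energy, from the complex of the two partners. The calculation arrives at a 20.1 kcal/mol barrier. The blind forecast of 18.0 kcal/mol for the barrier lies 2.1 kcal/mol under the calculated value. Only one starting arrangement and conformer of the partners was followed.

B: And the product side?

A: This step carries a reaction energy that comes to 8.3 kcal/mol between the path's two minima, where the products stay together as one complex. Zero-point energy is not part of the electronic energies, and a hydrogen moves in this step.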